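We begin at the board with what stays put on both sides of the step: the coumarin keeps its rings, the benzimidazole keeps its rings, and the amide still joins them. We draw the molecule once: `[NH:6]([C:2]([c:9]1c(=[O:7])oc2ccccc2c1)=[O:1])[c:4]1[nH:3]c2c(cccc2)[n:5]1`. The moving part is C2-N6, and we mark its two ends: C2 holds O1 and C9, while N6 holds H6 and C4. No bond forms or breaks: this is a rotation about the carbon-nitrogen bond of an N-aryl amide. In the form it leaves C4 stands on the side of O1, and in the form it reaches H6 does. The origin of both energies and geometries is OrbMol v2, a neural network potential.

The forecaster began from the extended amide, with C4 on the side of O1, and judged it a well-locked form, held by H6 reaching for O7 and H3 reaching back to O1 in hydrogen bonds. Turning about C2-N6, the forecaster reasoned, would break the amide resonance and strain or remove both contacts at once. An ordinary aryl amide would pay a moderate price, made smaller here as the nitrogen lone pair is partly shared with the electron-poor ring, but losing both hydrogen bonds in the gas phase would add substantially. The saddle could still twist to keep a weak contact, and the acyl group could turn a little. For the end the forecaster pictured H6 beside O1 and the benzimidazole pushed against the coumarin side, twisting that ring out of plane, with some recovery if H3 found O7 across a larger ring. The axis was given a clear stretch at the saddle as its double-bond character was lost.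

Now we write down what the calculation hands us. The zero is the first minimum, in gas-phase electronic energy. The path climbs to a saddle point 23.3 kcal/mol above the start. The path started from one initial conformer. The guess for the barrier, 23.0 kcal/mol, proved 0.3 kcal/mol too low. The end lies 11.3 kcal/mol above the start. The same profile carries a return barrier of 12.0 kcal/mol. For the end minus the start the forecast came to 13.0 kcal/mol, 1.7 kcal/mol too high. The potential imitates ωB97M-V in def2-TZVPD.

Now we walk the path atom by atom. C2-N6 goes from 1.35 Å in the form it leaves to 1.45 Å in the transition structure and to 1.37 Å in the form it reaches. The guess of 1.44 Å for the axis at the saddle point was 0.01 Å too short. We write the turning itself as two columns on the board. The dihedral angle O1-C2-N6-H6 is about 180° in the form it leaves, 65° at the saddle point and about -10° in the form it reaches. In the form it leaves the dihedral angle O1-C2-N6-C4 is about 0°, at the saddle point -58°, in the form it reaches about -165°. At the saddle point both groups on N6 lean toward O1, one on each face of the carbonyl plane. The total of the bond angles around N6 moves from 360° through about 335° at the transition state to 355°. We copy down one further row. In the form it leaves C2-O1 is 1.22 Å, at the transition state 1.20 Å, in the form it reaches 1.21 Å.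

Next we follow the three contacts across the molecule. H6···O7 is 1.9 Å in the form it leaves, 3.9 Å at the transition state and 4.1 Å in the form it reaches. H3···O1 is 2.1 Å in the form it leaves, 3.6 Å at the saddle point and 4.3 Å in the form it reaches. A new pairing then appears on the board. In the form it leaves the distance H3···O7 is 5.3 Å, at the saddle point 2.0 Å, in the form it reaches 2.0 Å. The whole chain takes part in the motion. The group joined through N6-C4 turns as well, and the departure from flat about N6-C4 is about 0° in the form it leaves, about 55° at the saddle and about 65° in the form it reaches. C2-C9 turns as well on the way, and C2-C9 is 1.49 Å at the saddle, against 1.50 Å in the form it leaves and 1.51 Å in the form it reaches. That leaves one gap on our board. Just one of the two paths over the top was computed.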